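How high is the barrier to turning the urea bond in this molecule? The structure is `[N:1]([CH2:4]c1ccc(-c2cccs2)cc1)([CH2:5]c1ccc(cc1)C(=O)Nc1c(N)cccc1)[C:6]([N:3]([CH3:2])C)=[O:7]` The moving part is C6-N1, the bond from the carbonyl carbon C6 to N1, which carries the benzylic carbons C4 and C5, while N3 on the same carbon bears the methyl groups. No bond forms or breaks: this is a rotation about the carbon-nitrogen bond in a urea. The arm at C4 ends in a phenyl ring with a thiophene ring at its para position, and the arm at C5 ends in a phenyl ring with an anilide at its para position, the anilide ring holding an amino group ortho to its nitrogen. Geometries and energies rest on OrbMol v2 (a neural network potential).

A forecast came first, with the structures, the kind of step and a remark on the starting form in hand and no number. It began from the competition for the carbonyl: N1 and N3 both donated toward C6, each gave less than an amide nitrogen would, and the barrier was placed well below that of an ordinary amide. The forecaster then judged the groups on both nitrogens bulky enough to clash across the urea, which left the starting form already twisted, with C6-N1 somewhat long. That strain was taken to destabilise the minimum and cut the barrier further, as turning N1 away relieved the contact between its arms and the methyl groups on N3. At the top of the barrier, the forecaster pictured the lone pair of N1 leaving conjugation and N1 pyramidalising, while N3 took over donation to the carbonyl and C6-N1 stretched toward a single bond. Contact between the aromatic arms was thought to alter the barrier only a little. The exchange of C4 and C5 was read as giving almost the same structure, for both arms were benzylic and differed only at their distant para ends, and imperfect conformational matching was left to place the final form just above the starting form.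

The zero is the first minimum, with gas-phase electronic energy. The calculation returns a 4.5 kcal/mol barrier, with 3.3 kcal/mol for the reverse step. The path was followed from a single starting conformer. Counted from the start, the final form is 1.2 kcal/mol higher. OrbMol v2 approximates ωB97M-V/def2-TZVPD. On the barrier the forecaster gave 9.0 kcal/mol, which is 4.5 kcal/mol too high. On the end minus the start the forecaster offered 0.3 kcal/mol, which is 0.9 kcal/mol too low.

The geometry follows. In the starting form C6-N1 is 1.40 Å, at the top of the barrier 1.44 Å, in the final form 1.41 Å. The guess of 1.44 Å for the axis at the transition state met the computed value. The side of O7 is held by C5 in the starting form and by C4 in the final form. The torsion O7-C6-N1-C5 moves from about 5° in the starting form to 64° at the top of the barrier and to about 125° in the final form. The dihedral angle O7-C6-N1-C4 runs from about -135° through -60° at the top of the barrier to about -10°. At the top of the barrier both groups on N1 lean toward O7, one on each face of the carbonyl plane. The angle sum at N1 reads about 330° at the top of the barrier, against 348° in the starting form and 344° in the final form. Just one of the two paths over the top was calculated. N3-C6 turns as well on the way. In the starting form the twist about N3-C6 (zero when flat) is about 40°, at the top of the barrier about 5°, in the final form about 35°. C6-N3 is 1.38 Å in the starting form, 1.36 Å at the top of the barrier and 1.37 Å in the final form.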